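What can anyone know before a single energy exists? The forecaster could see the two structures and the bonds that change, and it could see no number of the calculation. Partner A is `[CH2:6]=[CH:7]/[CH:3]=[CH:4]\C#N`, which bears C3, C4, C6 and C7, and partner B is `[O:8]=[CH:2]C(F)(F)F`, which bears C2 and O8. C4 carries the cyano group and C2 carries the trifluoromethyl group. In the product C6 is bonded to C2 and C4 to O8, and a six-membered ring has closed. C7-C3 rises to a double bond, while C6-C7, C3-C4 and C2-O8 each drop to a single bond.

From there on, everything is inference. The forecaster reasoned that the trifluoromethyl group would make C2 strongly electrophilic. It expected the cyano group to weaken the polarity match, and it judged that the barrier should be higher than with a plain diene. The forecaster mistook unsubstituted C6, which the cyano group makes the electrophilic end of the diene, for the better nucleophilic site, and so reasoned that C6-C2 should be well advanced at the transition state. The forecaster thought that its cyano group would deactivate C4, and it expected C4-O8 to stay clearly longer. With one bond substantially formed and the other still loose, the transition state would be central overall, the forecaster concluded.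

Each of those claims needs its own test. Does the path pause anywhere on the way? The path has a single stage. How high is the climb? The level is ωB97M-V/def2-TZVP//B3LYP-D3(BJ)/def2-SVP in the gas phase and the energies are given in electronic energy, unless something else is named; a barrier is counted from the separated molecules. What goes into that climb? The 27.3 kcal/mol of electronic energy to distort partner A, the 15.8 kcal/mol of electronic energy to distort partner B and the electronic interaction energy of -24.1 kcal/mol between them add up to the barrier of 19.0 kcal/mol in electronic energy above the separated molecules at B3LYP-D3(BJ)/def2-SVP in the gas phase. The main figure of the calculation is a barrier of 25.3 kcal/mol in electronic energy above the separated molecules at ωB97M-V/def2-TZVP//B3LYP-D3(BJ)/def2-SVP in the gas phase. The blind forecast of 24.0 kcal/mol for the barrier in electronic energy above the separated molecules at ωB97M-V/def2-TZVP//B3LYP-D3(BJ)/def2-SVP in the gas phase lies 1.3 kcal/mol under the calculated value and counts as a hit. What lies at the far end of the step? Against that climb stands a -28.6 kcal/mol reaction energy in electronic energy between the separate, relaxed molecules of the two sides at ωB97M-V/def2-TZVP//B3LYP-D3(BJ)/def2-SVP in the gas phase. And which frontier orbitals face each other across the narrower gap? The gap from the HOMO of partner B to the LUMO of partner A at B3LYP-D3(BJ)/def2-SVP, 5.9 eV, is larger than the gap from the HOMO of partner A to the LUMO of partner B at B3LYP-D3(BJ)/def2-SVP, 4.9 eV.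

The energies leave the geometry open, so the distances have to be asked about one at a time. The finished carbon-carbon bond has a C6-C2 distance of 1.54 Å at the product end of the path, and the optimised structure at the top of the climb has a C6-C2 distance of 2.02 Å at the transition state. As to this distance, the forecast of 2.05 Å for C6-C2 is 0.03 Å longer than the calculated value and counts as a hit. The finished carbon-oxygen bond has a C4-O8 distance of 1.42 Å at the product end of the path, and the same optimised structure has a C4-O8 distance of 2.10 Å at the transition state. The forecast of 2.40 Å for C4-O8 is 0.30 Å longer than the calculated value.

A distance alone says little about how much bonding exists, so what measure can be trusted for that? Charges are IAO charges and bond orders are Wiberg bond orders in the IAO basis, at B3LYP-D3(BJ)/def2-SVP. The two new bonds appear as C6-C2 with a bond order of 0.48 at the transition state and C4-O8 with a bond order of 0.30. The old carbonyl bond stands as C2-O8 with a bond order of 1.45. Along the carbon chain the calculation has C6-C7 with a bond order of 1.40, C7-C3 with a bond order of 1.43 and C3-C4 with a bond order of 1.42. How far has the whole change come? C6-C2 has made 48% of its change in bond order, and C4-O8 has made 31% of its change in bond order. On average the two forming bonds stand at 40% of their change in bond order. The blind forecast that the transition state would be central does not hold: this is an early transition state.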